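I read the drawing first. Here is the step: `CC(C)O[C:7]1=[CH:3][C:5](C)(C)[S:2][CH:4]=[CH:8]1>>CC(C)O/[C:7]([CH:3]=[C:5](C)C)=[CH:8]/[CH:4]=[S:2]`. S2 sits in a six-membered ring. C5, its saturated neighbour, carries two methyl groups. C4, its other neighbour, carries one hydrogen and a double bond to C8. C3 stands next to C5, and C7 beyond it carries the isopropoxy group.

As drawn, from left to right, this step is a six-electron ring opening of a 2H-thiopyran, in which the bond from sulfur to the saturated ring carbon breaks, to an open-chain thiocarbonyl compound with a cis middle double bond.

I commit to the bookkeeping. S2-C5 breaks. S2-C4 rises to a double bond. C5-C3 rises to a double bond. C7-C8 rises to a double bond. C3-C7 drops to a single bond. C8-C4 drops to a single bond.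

What would the energy do? From these structures the forecaster reasoned that the new carbon-sulfur double bond would be the dominant cost. It thought that bond a weak pi system beside the single bond it replaces. The forecaster expected the ring to sit clearly below the open form, so the opening should cost energy overall. The forecaster assumed that relief at the gem-dimethyl carbon and the new trisubstituted alkene would temper that cost. The isopropoxy group on C7 should favour the open chain. The forecaster reasoned that the barrier would exceed that reaction energy by a penalty for the ring opening. It argued that the weak carbon-sulfur bond would ease the climb, but the thiocarbonyl would make it harder, taking that group for a poor acceptor, probably mistakenly, since a thiocarbonyl is usually a good pi acceptor.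

Now I need numbers. Energies are given in electronic energy at ωB97M-V/def2-TZVP//B3LYP-D3(BJ)/def2-SVP in the gas phase and a barrier is counted from the reactant at its lowest located minimum, unless something else is named. I take the bare climb to the saddle point first. The calculation finds a barrier of 26.6 kcal/mol in electronic energy above the reactant at its lowest located minimum at ωB97M-V/def2-TZVP//B3LYP-D3(BJ)/def2-SVP in the gas phase. Concerning that climb, the blind forecast of 31.0 kcal/mol for the barrier in electronic energy above the reactant at its lowest located minimum at ωB97M-V/def2-TZVP//B3LYP-D3(BJ)/def2-SVP in the gas phase proved 4.4 kcal/mol too high.

Next I keep the saddle point and change the kind of energy. With zero-point energy I have a barrier of 25.3 kcal/mol in electronic energy with zero-point energy above the reactant at its lowest located minimum at ωB97M-V/def2-TZVP//B3LYP-D3(BJ)/def2-SVP in the gas phase. Enthalpy brings a barrier of 25.4 kcal/mol in enthalpy above the reactant at its lowest located minimum at ωB97M-V/def2-TZVP//B3LYP-D3(BJ)/def2-SVP in the gas phase.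

Then comes the quantity I care about most. It is the gap between the saddle point and the starting minimum with thermal motion and disorder both counted, and it is what enters a rate. Harmonic modes give a barrier of 25.1 kcal/mol in free energy (harmonic, 1 atm) above the reactant at its lowest located minimum at ωB97M-V/def2-TZVP//B3LYP-D3(BJ)/def2-SVP in the gas phase. Treating the low modes after Grimme gives a barrier of 25.1 kcal/mol in free energy (low modes after Grimme, 1 atm) above the reactant at its lowest located minimum at ωB97M-V/def2-TZVP//B3LYP-D3(BJ)/def2-SVP in the gas phase. The standard state is my last switch. The harmonic treatment there gives a barrier of 25.1 kcal/mol in free energy (harmonic, 1 M) above the reactant at its lowest located minimum at ωB97M-V/def2-TZVP//B3LYP-D3(BJ)/def2-SVP in the gas phase. The Grimme treatment gives a barrier of 25.1 kcal/mol in free energy (low modes after Grimme, 1 M) above the reactant at its lowest located minimum at ωB97M-V/def2-TZVP//B3LYP-D3(BJ)/def2-SVP in the gas phase.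

Now the starting point of the count. I move it to the end of the path itself, and the calculation has a barrier of 26.5 kcal/mol in electronic energy above the minimum at the reactant end of the path at ωB97M-V/def2-TZVP//B3LYP-D3(BJ)/def2-SVP in the gas phase.

Last, I ask where the step leads. The path ends with a reaction energy that comes to 19.6 kcal/mol in electronic energy between the minima at the two ends of the path at ωB97M-V/def2-TZVP//B3LYP-D3(BJ)/def2-SVP in the gas phase. I also note a reaction energy that comes to 13.4 kcal/mol in electronic energy between the minima at the two ends of the path at B3LYP-D3(BJ)/def2-SVP in the gas phase. I add a reaction energy that comes to 13.9 kcal/mol in electronic energy between the reactant and the product, each at its lowest located minimum at ωB97M-V/def2-TZVP//B3LYP-D3(BJ)/def2-SVP in the gas phase. The blind forecast of 14.0 kcal/mol for the reaction energy in electronic energy between the reactant and the product, each at its lowest located minimum at ωB97M-V/def2-TZVP//B3LYP-D3(BJ)/def2-SVP in the gas phase proved 0.1 kcal/mol too high, which counts as a hit.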